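`C[N+:2](C)([C@@H:4](c1ccccc1)[CH:3]=[CH2:6])[O-:8]>>C[N:2](C)[O:8][CH2:6]/[CH:3]=[CH:4]/c1ccccc1`

`CC(C)[C@H:4]([CH:3]=[CH2:6])[N+:2](C)(C)[O-:8]>>CC(C)/[CH:4]=[CH:3]/[CH2:6][O:8][N:2](C)C`

As drawn, from left to right, either reaction is a [2,3]-Meisenheimer rearrangement of an allylic amine oxide.

One swap separates the two drawings: the phenyl member has a phenyl ring on C4 where the isopropyl member has an isopropyl group. Everything else is shared, so one description does for both. Each reactant is a tertiary amine oxide. N2 carries two methyl groups, O8 and C4, with a formal plus charge on N2 and a formal minus charge on O8. C4 is a stereocentre holding a hydrogen, the varied group and C3, and C3 is double-bonded to the terminal methylene carbon C6.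

Bond changes, same in both members: C6-O8 forms and C4-N2 breaks. C6-C3 drops to a single bond and C3-C4 rises to a double bond. Note the position of the varied group: directly on C4, an atom that loses a bond, and two atoms along the chain from C6, where the new bond forms.

Products: open-chain, with formal charges gone. N2 keeps its two methyl groups and stays bonded to O8, and O8 carries the chain C6, C3, C4. The C3-C4 double bond is drawn E, with the varied group on C4.

Each structure is the one optimised in the gas phase, with the solvent model added by a single-point calculation; gaps of 1.0 kcal/mol or less are left uncalled; the numbers compared are electronic energies at B3LYP-D3(BJ)/def2-SVP; both members' barriers are counted from the reactant at its lowest located minimum.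

The phenyl member comes to a barrier of 6.0 kcal/mol in the gas phase, the isopropyl member to one of 10.8 kcal/mol: the phenyl member has the lower barrier, by 4.8 kcal/mol.

In a conductor-like polarizable continuum model of acetonitrile the calculation gives 8.3 kcal/mol for the phenyl member and 13.9 kcal/mol for the isopropyl member: the two lie 5.6 kcal/mol apart, and the phenyl member has the lower barrier.

With the change of medium the phenyl member's barrier moves by +2.3 kcal/mol and the isopropyl member's by +3.1 kcal/mol: the gap (the isopropyl member's barrier less the phenyl member's) goes from +4.8 kcal/mol to +5.6 kcal/mol and so moves by 0.8 kcal/mol.

Over 128 counted pairs, made of 81 reactions of this class, by size, the median move is 4.5 kcal/mol for a barrier and 0.8 kcal/mol for a gap, and eight gaps of ten move by 1.3 kcal/mol or less; 64 of the pairs have a gap that is called in the gas phase: in the conductor-like model of acetonitrile the order is kept in 56 of these, turned round in none and too close to call in 8; the class's count takes in this pair too.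

For a further pair of this class, the estimate of the gap in the conductor-like model of acetonitrile is the gap in the gas phase, to within 1.3 kcal/mol in eight cases of ten; against a gap's 0.8 kcal/mol, a barrier's own median move is 4.5 kcal/mol: twice as much or more; these numbers leave aside how near the continuum model comes to the truth.

This pair's gap moves by 0.8 kcal/mol, within the allowance of 1.3 kcal/mol; the order of the two holds, with the phenyl member the lower in the gas phase as in the conductor-like model of acetonitrile.

How often such an estimate holds was counted on some computed cases of the class; for further cases it may hold less often.

B3LYP-D3(BJ)/def2-SVP puts the gas-phase barriers too low: on the same geometries ωB97M-V/def2-TZVP gives 15.5 kcal/mol for the phenyl member and 20.1 kcal/mol for the isopropyl member.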